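`CC(=O)O[CH2:3][CH2:2][S@:1](C)=[O:4]`

The reactant is a two-carbon chain with a different group at each end: C3 bears the oxygen of an acetate ester, and C2 bears the sulfur S1 of a methyl sulfoxide. The step as drawn is `CC(=O)O[CH2:3][CH2:2][S@:1](C)=[O:4]>>CC(=O)O[CH:3]=[CH2:2].C[S:1][OH:4]`. The step drawn here, read from left to right, is a sulfoxide syn elimination.

C3 is a methylene carbon: beyond the ester oxygen and C2 it carries two hydrogens, one of them named H3. C2 is a methylene carbon as well, joined to C3 and S1. S1 is the stereocentre of `CC(=O)O[CH2:3][CH2:2][S@:1](C)=[O:4]` as drawn, and three groups stand on it: C2, a methyl group, and O4, drawn with a double bond to sulfur. O4 carries no hydrogen in the reactant. Read along the bonds of the chain, O4 and H3 are linked through S1, C2 and C3, all within one molecule. The acetyl part of the ester and the methyl group on sulfur carry no labels, and they stand unchanged on both sides of the arrow.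

One molecule is drawn on the left and two on the right. Two bonds break, H3-C3 and C2-S1, and one bond forms, H3-O4. C3-C2 rises to a double bond, and S1-O4 drops to a single bond. The new carbon-carbon double bond belongs to the vinyl ester `[CH2:2]=[CH:3]OC(C)=O`, with the ester oxygen still on C3. The new oxygen-hydrogen bond belongs to methanesulfenic acid, `CSO`, whose sulfur holds the methyl group and the hydroxyl group and is no stereocentre as drawn.

Both barriers count from the reactant at its lowest located minimum, at B3LYP-D3(BJ)/def2-SVP in the gas phase, with geometries and harmonic frequencies of that level; in this class one molecule passes through the saddle point. Zero-point energy is what a molecule's vibrations keep at absolute zero; a barrier takes in its change from starting point to saddle point. A correction of -4.4 kcal/mol leads from 27.3 kcal/mol in electronic energy to 22.9 kcal/mol with zero-point energy. 66 reactions counted for the class: a median correction of -4.0 kcal/mol, four in five between -4.3 kcal/mol and -3.6 kcal/mol. Among these reactions a correction of -4.0 kcal/mol brought the electronic barrier to the one with zero-point energy, within a margin of 0.4 kcal/mol, in at least four cases in five. Here: 27.3 kcal/mol less 4.0 kcal/mol leaves 23.3 kcal/mol, against 22.9 kcal/mol computed: 0.4 kcal/mol apart, inside the margin. On the same geometries the more reliable ωB97M-V/def2-TZVP gives this step an electronic barrier of 39.0 kcal/mol.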